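`C=[C:6]=[O:7].O=[C:1]=[C:4](Cl)Cl`

Two chlorine atoms sit on C4 and a methylene group sits on C6 in `C=[C:6]=[O:7].O=[C:1]=[C:4](Cl)Cl>>C=[C:6]1[O:7][C:1](=O)[C:4]1(Cl)Cl`. C4 is double-bonded to C1, which also holds an unlabelled oxygen atom, and C6 is double-bonded to O7. The step drawn here, read from left to right, is a [2+2] cycloaddition of two ketenes to a 4-alkylidene beta-lactone (the diketene type). The product, `C=[C:6]1[O:7][C:1](=O)[C:4]1(Cl)Cl`, holds a four-membered ring. The new bonds are C4-C6 and C1-O7. In the same step C4-C1 drops to a single bond, and C6-O7 drops to a single bond. The methylene group stays on C6 as an exocyclic double bond, the chlorines stay on C4, and the unlabelled oxygen stays on C1 as a carbonyl group.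

The forecaster reasoned that the two chlorine atoms would make C1 more electrophilic and easier for O7 to reach. The forecaster argued that they would also polarize the cumulene so that charge buildup at C4 would be tolerated. From this one would expect a barrier somewhat below that of the usual ketene dimerization. The forecaster reasoned that trading two cumulated double bonds for a ring with one ester carbonyl and one exocyclic double bond would release considerable energy. It reasoned that the four-membered ring would absorb part of that energy. A clearly exothermic reaction should still result.

The height of the climb comes next. Unless something else is named, an energy here is an electronic energy at ωB97M-V/def2-TZVP on geometries from B3LYP-D3(BJ)/def2-SVP in the gas phase, and a barrier is counted from the separated molecules. The calculation arrives at a barrier of 25.4 kcal/mol in electronic energy above the separated molecules at ωB97M-V/def2-TZVP//B3LYP-D3(BJ)/def2-SVP in the gas phase. The blind forecast of 22.0 kcal/mol for the barrier in electronic energy above the separated molecules at ωB97M-V/def2-TZVP//B3LYP-D3(BJ)/def2-SVP in the gas phase came out 3.4 kcal/mol too low.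

That figure depends on where the count begins. Two partners offer two starting points. Taking the second of these as the zero gives a different number for one and the same saddle point. The calculation has a barrier of 28.1 kcal/mol in electronic energy above the complex of the two partners at ωB97M-V/def2-TZVP//B3LYP-D3(BJ)/def2-SVP in the gas phase. The gap between the two zeros also has a value on the geometries' own level. Counted from the complex of the two partners the barrier in electronic energy at B3LYP-D3(BJ)/def2-SVP in the gas phase is 4.7 kcal/mol higher than counted from the separated molecules. One caution: in a basis of this size each partner borrows the other's basis functions once the two are close, which lowers the complex and the transition state by a few kcal/mol against the separated molecules (basis-set superposition).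

Now the geometries stay fixed and the method behind the energy changes. The barrier in electronic energy above the separated molecules in the gas phase, always with the saddle point and the minima on both sides as optimised at B3LYP-D3(BJ)/def2-SVP, comes to 22.2 kcal/mol at B3LYP-D3(BJ)/def2-SVP, 27.6 kcal/mol at B3LYP/6-31G(d), 25.1 kcal/mol at M06-2X/6-31G(d), 26.4 kcal/mol at ωB97X-D/def2-SVP and 25.4 kcal/mol at ωB97M-V/def2-TZVP. Each shift can also be read against the first entry of that series. Set against B3LYP-D3(BJ)/def2-SVP, B3LYP/6-31G(d)//B3LYP-D3(BJ)/def2-SVP raises the barrier, counted from the separated molecules, by 5.4 kcal/mol, both in electronic energy in the gas phase. In the same comparison, set against B3LYP-D3(BJ)/def2-SVP, M06-2X/6-31G(d)//B3LYP-D3(BJ)/def2-SVP raises the barrier, counted from the separated molecules, by 2.9 kcal/mol, both in electronic energy in the gas phase. Then set against B3LYP-D3(BJ)/def2-SVP, ωB97X-D/def2-SVP//B3LYP-D3(BJ)/def2-SVP raises the barrier, counted from the separated molecules, by 4.2 kcal/mol, both in electronic energy in the gas phase.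

The step ends in the ring product. Here the calculation finds a -31.0 kcal/mol reaction energy in electronic energy between the minima at the two ends of the path at ωB97M-V/def2-TZVP//B3LYP-D3(BJ)/def2-SVP in the gas phase. Beside it stands a -28.9 kcal/mol reaction energy in electronic energy between the minima at the two ends of the path at B3LYP-D3(BJ)/def2-SVP in the gas phase. A third figure is a -33.6 kcal/mol reaction energy in electronic energy between the separate, relaxed molecules of the two sides at ωB97M-V/def2-TZVP//B3LYP-D3(BJ)/def2-SVP in the gas phase. The blind forecast of -27.0 kcal/mol for the reaction energy in electronic energy between the separate, relaxed molecules of the two sides at ωB97M-V/def2-TZVP//B3LYP-D3(BJ)/def2-SVP in the gas phase came out 6.6 kcal/mol too high.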